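`C[C@H:5]1[CH:4]=[C:9](Cl)[CH2:7][S:8]1(=O)=O>>C/[CH:5]=[CH:4]\[C:9](Cl)=[CH2:7].O=[S:8]=O`

`C[C@H:5]1[CH:4]=[C:9](F)[CH2:7][S:8]1(=O)=O>>C/[CH:5]=[CH:4]\[C:9](F)=[CH2:7].O=[S:8]=O`

One class holds both reactions shown: taken from left to right as drawn, either one is a cheletropic loss of sulfur dioxide from a 3-sulfolene to a diene.

The single change between the two structures is the group on C9: chlorine in the chloro member, fluorine in the fluoro member. The left-hand side of each reaction is one molecule, a five-membered ring that holds a sulfur atom and a carbon-carbon double bond. Its ring atoms run S8, C5, C4, C9, C7. The right-hand side is two molecules: an open-chain diene and sulfur dioxide, which holds S8. In both members the bonds C5-S8 and C7-S8 are gone. C5-C4 rises to a double bond, C9-C7 rises to a double bond, and C4-C9 drops to a single bond. On the left-hand side the halogen stands on C9, an atom of the C4-C9 double bond, next to C7, which carries a bond to S8. On the right-hand side it stands on C9 as a carbon of the C9-C7 double bond, next to C4.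

Which member has the lower, that is the more negative, reaction energy is said only for differences above 1.0 kcal/mol; structures are not part of the comparison: reactants and products are the gas-phase ones in both media; the four reaction energies are electronic energies, computed at B3LYP-D3(BJ)/def2-SVP; one definition serves both members: right-hand side less left-hand side, taken between the separate, relaxed molecules of the two sides.

The reaction energies in the gas phase are 9.6 kcal/mol (the chloro member) and 5.5 kcal/mol (the fluoro member): the fluoro member is lower in reaction energy by 4.1 kcal/mol.

In a conductor-like polarizable continuum model of toluene, 11.1 kcal/mol is computed as the reaction energy of the chloro member, 7.0 kcal/mol as that of the fluoro member; the difference comes to 4.1 kcal/mol, and the lower value belongs to the fluoro member.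

On paper, the fluoro member's reaction forwards and the chloro member's backwards add up to an exchange, whose energy is the fluoro member's reaction energy less the chloro member's.

Between the gas phase and the conductor-like model of toluene the shifts in reaction energy are +1.5 kcal/mol for the chloro member, +1.5 kcal/mol for the fluoro member: the difference stays at -4.1 kcal/mol, the same to the tenth.

For 365 pairs from 285 reactions of the class, signs aside, the median is 1.7 kcal/mol for a reaction energy's shift and 0.2 kcal/mol for a difference's change, and 0.5 kcal/mol bounds the change in eight pairs out of ten; for the 269 pairs that can be ranked in the gas phase, the ranking in the conductor-like model of toluene is the same in 262, reversed in none and too close to call in 7; this pair was itself counted.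

If the pair is a new one of this class, take the difference as it stands in the gas phase and use that value in the conductor-like model of toluene: eight pairs out of ten stay within 0.5 kcal/mol; in 262 of the 269 ranked pairs the lower member stays the same; single reaction energies are shifted at least twice as much, 1.7 kcal/mol against 0.2 kcal/mol in the median; whether the continuum model is right in itself, these counts do not say.

The rule holds exactly here: the difference is the same to the tenth at both settings; the ranking is the same both times: the fluoro member lies lower in the gas phase and in the conductor-like model of toluene.

How often such an estimate holds was counted on some computed cases of the class; for further cases it may hold less often.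

With the geometries unchanged, a better level, ωB97M-V/def2-TZVP, gives gas-phase reaction energies of +19.8 kcal/mol for the chloro member and +15.7 kcal/mol for the fluoro member.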